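In `CC(C)(C)[C:3]#[CH:1].Br[B:8](Br)[Br:9]>>CC(C)(C)/[C:3](=[CH:1]/[Br:9])[B:8](Br)Br`, C3-B8 and C1-Br9 look like the bonds to be made and B8-Br9 the bond to be broken: what are the molecules on each side, and what sits at these atoms?

The step drawn here, read from left to right, is a haloboration of an alkyne, boron and the halogen adding to one side over four centres.

Your reading of the three bonds is right, so let us take the molecules in turn. The first molecule on the left is tert-butylacetylene, a terminal alkyne with its triple bond between C3 and C1. C3 is the inner alkyne carbon and carries the tert-butyl group. C1 is the terminal carbon and carries a hydrogen atom. The second molecule is boron tribromide, in which B8 is the boron atom and Br9 is one of its three bromine atoms.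

The right side holds one molecule, a trisubstituted alkene with every atom of both reactants in it. C3-B8 is a new bond, and it puts a dibromoboryl group on the inner carbon. C1-Br9 is a new bond too, and it puts a bromine atom on the terminal carbon. B8-Br9 is lost. C3-C1, triple in the alkyne, is a double bond in the product. Across that double bond, as drawn, Br9 stands on the side of B8 and opposite the tert-butyl group. Neither side carries a formal charge.

The class is one in which two molecules become one; for both reaction energies the reactant side's energy is taken off the product side's: a difference between the separate, relaxed molecules of the two sides; everything here is at B3LYP-D3(BJ)/def2-SVP in the gas phase, the geometries and harmonic frequencies too. For this step the calculation gives a reaction energy of -22.2 kcal/mol in electronic energy and of -19.7 kcal/mol with zero-point energy: its correction is +2.5 kcal/mol. The correction is a change in zero-point energy, the energy that every vibration keeps even at absolute zero: where two molecules join, part of their translation and rotation turns into new vibrations, which add to the product side's zero-point energy. Whatever the class, over 22,029 computed steps in which two molecules become one, the largest with 28 non-hydrogen atoms, the median correction is +4.5 kcal/mol, four in five from +3.4 kcal/mol to +5.6 kcal/mol; where no class is known, add 4.5 kcal/mol to the electronic reaction energy and keep a margin of 1.1 kcal/mol. That margin comes from the classes counted, most of them cycloadditions, and holds less often outside them. For the 62 steps counted in this class alone the correction has a median of +2.7 kcal/mol and spans +2.4 kcal/mol to +3.1 kcal/mol in four cases of five; the step told here stands inside that range. The finer rule puts the reaction energy with zero-point energy of a further step of the class at its electronic reaction energy plus 2.7 kcal/mol, margin 0.4 kcal/mol, that range's farthest reach from its median; what the margin covers is the correction's spread, not the error of a reaction energy. Here the rule by the count of molecules yields -17.7 kcal/mol and the calculation -19.7 kcal/mol: a gap of 2.0 kcal/mol, outside that rule's margin of 1.1 kcal/mol. By the class's median, -22.2 kcal/mol plus 2.7 kcal/mol, the estimate for this step is -19.5 kcal/mol: a gap of 0.2 kcal/mol to the computed -19.7 kcal/mol, inside the class's margin of 0.4 kcal/mol; on this step the class's rule is the closer of the two.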